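`O=[S@:3]1[CH2:2][C:6](c2ccccn2)=[CH:5][CH2:4][O:9]1>>O=[S:3]=[O:9].c1ccc([C:6](=[CH2:2])[CH:5]=[CH2:4])nc1`

`O=[S@@:3]1[CH2:2][CH:6]=[CH:5][CH2:4][O:9]1>>O=[S:3]=[O:9].[CH2:2]=[CH:6][CH:5]=[CH2:4]`

As drawn, from left to right, either reaction is a retro-hetero-Diels-Alder loss of sulfur dioxide from a sultine to a diene.

In the 2-pyridyl member and the hydrogen member alike, the starting material is a six-membered ring running S3, C2, C6, C5, C4, O9 and back to S3, with a double bond between C6 and C5 and a second oxygen doubly bonded to S3 outside the ring. Two bonds break in both: C2-S3 and C4-O9. No pair of unbonded atoms becomes bonded. C2-C6 rises to a double bond, C5-C4 rises to a double bond, O9-S3 rises to a double bond, and C6-C5 drops to a single bond.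

The one change is the group on C6. The hydrogen member carries a hydrogen there; the 2-pyridyl member carries a pyridine ring, joined through the ring carbon next to its nitrogen. C6 is an end of neither breaking bond. It sits next to C2, which loses its bond to S3, and it is an end of C2-C6 and of C6-C5.

Each reaction gives two molecules. One is sulfur dioxide, built from S3, O9 and the oxygen outside the ring. The other is a diene on the chain C2, C6, C5, C4: plain butadiene from the hydrogen member, and butadiene with the 2-pyridyl group still on C6 from the 2-pyridyl member.

Which barrier is the lower is said only for gaps over 1.0 kcal/mol; no structure is optimised anew for either level: the geometries are those of B3LYP-D3(BJ)/def2-SVP; the zero of both barriers is the reactant at its lowest located minimum; every barrier below is an electronic energy in the gas phase.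

At B3LYP/def2-SVP one finds a barrier of 22.6 kcal/mol for the 2-pyridyl member and of 21.4 kcal/mol for the hydrogen member, a gap of 1.2 kcal/mol with the hydrogen member as the lower.

At B3LYP-D3(BJ)/def2-SVP, the 2-pyridyl member has a barrier of 22.3 kcal/mol and the hydrogen member one of 21.2 kcal/mol; the hydrogen member's is the lower by 1.1 kcal/mol.

From B3LYP/def2-SVP to B3LYP-D3(BJ)/def2-SVP the 2-pyridyl member's barrier moves by -0.3 kcal/mol and the hydrogen member's by -0.2 kcal/mol: the gap (the hydrogen member's barrier less the 2-pyridyl member's) goes from -1.2 kcal/mol to -1.1 kcal/mol and so moves by 0.1 kcal/mol.

Among 240 counted pairs that 221 reactions of the class form, the sizes of the moves have these medians: 0.4 kcal/mol for a barrier, 0.2 kcal/mol for a gap; for eight of ten gaps the move is 0.6 kcal/mol or less; counted over the 113 pairs whose gap is called at B3LYP/def2-SVP: the same order at B3LYP-D3(BJ)/def2-SVP in 105, the other order in none, too close to call in 8; the count holds this pair too.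

When a further pair of the class is taken up, the gap at B3LYP/def2-SVP carries over to B3LYP-D3(BJ)/def2-SVP as it is, within 0.6 kcal/mol in eight cases of ten; a barrier by itself moves by 0.4 kcal/mol in the median, at least twice as far as a gap (0.2 kcal/mol); these numbers are on the change of level alone, not on how true either level is.

This pair's gap moves by 0.1 kcal/mol, within the 0.6 kcal/mol that eight of ten keep; the order of the two holds, with the hydrogen member the lower at B3LYP/def2-SVP as at B3LYP-D3(BJ)/def2-SVP.

How often such an estimate holds was counted on some computed cases of the class; for further cases it may hold less often.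

The members are compared by their exo transition states, and the endo ones are left out.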